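`N/[C:1](=[CH:9]/O)[CH2:7][C:3](=O)O`

Four carbon atoms, C1, C7, C3 and C9, make up the ring of reacting atoms at the saddle point of this step. In the reactant `N/[C:1](=[CH:9]/O)[CH2:7][C:3](=O)O`, C1 carries the amino group, is joined by a double bond to C9, the carbon that bears the hydroxyl group, and by a single bond to the methylene carbon C7. C7 in turn holds the carboxyl carbon C3. In the product `N[C:1]([CH:9](O)[C:3](=O)O)=[CH2:7]`, the carboxyl group stands on C9, and C7 has become a terminal methylene end. Reading the two structures against each other names every change. C3-C9 forms. C7-C3 breaks. C7-C1 rises to a double bond. C1-C9 drops to a single bond. The carboxyl group thus moves from one end of the three-carbon unit C7, C1, C9 to the other end, while the double bond moves the opposite way; the amino group on C1 and the hydroxyl group on C9 keep their places. Reactant and product have the same atoms and the same count of double bonds.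

The saddle point and the minima on both sides of it were optimised at B3LYP-D3(BJ)/def2-SVP, and the other levels are single points on those structures. How high is the barrier for a carbon group that has to leave C7 and reach C9 within so small a ring? What does each of the other levels give for it? How does the energy of the product minimum stand against that of the reactant minimum? As the convention for what comes next, energies are given in electronic energy at B3LYP-D3(BJ)/def2-SVP in the gas phase, unless something else is named, and a barrier is counted from the minimum at the reactant end of the path.

On the height of the barrier, with the saddle point and the minima on both sides kept as optimised at B3LYP-D3(BJ)/def2-SVP, the barrier in electronic energy above the minimum at the reactant end of the path in the gas phase comes to 59.3 kcal/mol at B3LYP-D3(BJ)/def2-SVP, 59.4 kcal/mol at B3LYP/def2-SVP, 57.7 kcal/mol at M06-2X/def2-TZVP and 56.9 kcal/mol at ωB97M-V/def2-TZVP.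

The reaction energy is taken between the two isomers. The geometry's own level yields a reaction energy of 1.2 kcal/mol in electronic energy between the minima at the two ends of the path at B3LYP-D3(BJ)/def2-SVP in the gas phase. Leaving out the dispersion term yields a reaction energy of 1.3 kcal/mol in electronic energy between the minima at the two ends of the path at B3LYP/def2-SVP//B3LYP-D3(BJ)/def2-SVP in the gas phase. Next comes a reaction energy of -0.3 kcal/mol in electronic energy between the minima at the two ends of the path at M06-2X/def2-TZVP//B3LYP-D3(BJ)/def2-SVP in the gas phase. The remaining level gives a reaction energy of -0.1 kcal/mol in electronic energy between the minima at the two ends of the path at ωB97M-V/def2-TZVP//B3LYP-D3(BJ)/def2-SVP in the gas phase.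

The shifts of the barrier against the geometry's own level come in the same order of levels. For the dispersion term, at B3LYP-D3(BJ)/def2-SVP, in electronic energy, the D3(BJ) dispersion term moves the barrier, counted from the minimum at the reactant end of the path, by 0.1 kcal/mol, which counts as about the same. Going from B3LYP-D3(BJ)/def2-SVP to M06-2X/def2-TZVP//B3LYP-D3(BJ)/def2-SVP, in electronic energy in the gas phase, lowers the barrier, counted from the minimum at the reactant end of the path, by 1.7 kcal/mol. Going from B3LYP-D3(BJ)/def2-SVP to ωB97M-V/def2-TZVP//B3LYP-D3(BJ)/def2-SVP, in electronic energy in the gas phase, lowers the barrier, counted from the minimum at the reactant end of the path, by 2.4 kcal/mol.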